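Student: How high is the barrier for losing formaldehyde from `[H]/N=C\OCCC#N`, and what does the transition state look like?

Let me begin with what a forecaster could see and what was hidden. Visible were the drawn structures, the list of changing bonds and the setting of the calculation. Hidden was every computed number. The labelled reaction is `[H]/N=[CH:7]\[O:3][CH2:8][CH2:4]C#N>>[O:3]=[CH2:8].[H]/N=[CH:7]\[CH2:4]C#N`. In the reactant, O3 sits between C7 and C8, and C8 is bonded to C4, the methylene carbon that carries the cyano group. In the products, C4 is bonded to C7, and O3 and C8 make up formaldehyde, `[CH2:8]=[O:3]`. Between these pictures C4-C7 forms, C8-C4 breaks and C7-O3 breaks, while C8-O3 rises to a double bond. At the transition state the reacting atoms form a ring of four atoms.

The forecaster reasoned that a ring of four atoms exchanging two sigma bonds should be electronically unfavourable. It expected a high barrier for that reason. The forecaster thought that the cyano group would stabilise carbanion-like or radical character on the migrating carbon. It also reasoned that the unsaturated imidate carbon could accept that carbon through its pi system. Both features were expected to bring the barrier down somewhat within the range it had in mind. On geometry, the forecaster pictured the migrating carbon between its two partners at long distances. It expected the breaking carbon-carbon bond to be strongly stretched, because it thought that the formaldehyde unit would be largely formed. The forming carbon-carbon bond should, in the forecaster's view, be somewhat shorter than the breaking one. The forecaster judged that the transition state would be central.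

The energies are electronic energies at B3LYP-D3/TZVP in the gas phase, each side as the set optimised it, each molecule on its own: the energies and the saddle point come from the RGD1 data set, which assigned the saddle point to this reaction with a trained classifier and reports no path followed from it at a DFT level. Ours are the bond orders (Wiberg, IAO basis) and the IAO charges, at B3LYP-D3(BJ)/def2-SVP on the set's geometries.

Take the forming bond to begin with. The optimised saddle point has C4-C7 at 2.37 Å at the transition state. On this distance, the forecast of 2.02 Å for C4-C7 came out 0.35 Å too short. Its partner on the other side of the migrating carbon appears as C8-C4 at 2.30 Å. The forecast of 2.15 Å for C8-C4 came out 0.15 Å too short, which counts as a hit. The guess that the forming carbon-carbon bond would be shorter than the breaking one did not hold. The third bond of the ring, the carbon-oxygen one, shows up as C7-O3 at 2.01 Å.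

How far has each bond come in bond order? For the new bond, C4-C7 has made 25% of its change in bond order. For the two that break, C8-C4 has made 69% of its change in bond order, and C7-O3 has made 75% of its change in bond order. Across the ring, the three forming and breaking bonds have made 57% of their change in bond order on average. As to where the saddle point stands between the two sides, the blind forecast that the transition state would be central holds: this is a central transition state.

Now the energies. Splitting the reactant into the two products comes with a reaction energy of 20.1 kcal/mol. For the way back, the calculation gives a 71.4 kcal/mol reverse barrier above the separate products. In the forward direction the answer to your question is a 91.5 kcal/mol barrier above the reactant. Set against that number, the blind forecast of 86.0 kcal/mol for the barrier came out 5.5 kcal/mol too low.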